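The question is which bonds change in `C[Si](C)(C)[C:1]1=[CH:6][C@H:5](C)[C:2](=O)[O:8][CH2:9]1>>C[Si](C)(C)[C:1](/[CH:6]=[CH:5]/C)=[CH2:9].O=[C:2]=[O:8]` and how high the barrier of this step is. The step drawn here, read from left to right, is a retro-hetero-Diels-Alder loss of carbon dioxide from a 3,6-dihydro-2-pyranone to a diene.

The bonds to be broken are C5-C2 and C9-O8, and these two are the only ones that break. No pair of atoms unbonded in the reactant becomes bonded. Three bonds gain order: C5-C6 rises to a double bond, C1-C9 rises to a double bond, and O8-C2 rises to a double bond. C6-C1 drops to a single bond.

The reactant, `C[C@H:5]1[CH:6]=[C:1]([Si](C)(C)C)[CH2:9][O:8][C:2]1=O`, is a single neutral molecule with one six-membered ring, which runs through C1, C6, C5, C2, O8 and C9 in that order. C1 and C6 share the carbon-carbon double bond of the ring. C1 carries the trimethylsilyl group and is joined to the methylene carbon C9. C6 carries one hydrogen. C5 is a stereocentre with one hydrogen and one methyl group. C2 is the carbonyl carbon of the ring ester: it bears an oxygen outside the ring by a double bond and is joined to the ring oxygen O8. O8 links C2 to C9, and C9 carries two hydrogens.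

Two molecules stand on the product side. One is the open-chain diene `[CH2:9]=[C:1](/[CH:6]=[CH:5]/C)[Si](C)(C)C`: the ring is gone, C9 is a terminal methylene end, C1 bears the trimethylsilyl group and joins the two new carbon-carbon double bonds, and C5, no longer a stereocentre, bears a hydrogen and the methyl group, drawn trans to C1 across its double bond. The other is carbon dioxide, `O=[C:2]=[O:8]`, in which C2 bears O8 and the former carbonyl oxygen.

Both barriers count from the reactant at its lowest located minimum, at B3LYP-D3(BJ)/def2-SVP, with geometries and harmonic frequencies of that level, as an ideal gas at 298.15 K and 1 atm; in this class one molecule passes through the saddle point. Added here are the changes in zero-point energy and thermal enthalpy and the entropy term, which is minus the temperature times the change in entropy. This reaction's barrier: 39.0 kcal/mol in electronic energy, 35.6 kcal/mol in free energy; the correction is -3.4 kcal/mol. The entropy term alone comes to -0.9 kcal/mol: a single molecule keeps its translation and nearly all its rotation on the way to the saddle point. In the 491 reactions counted for this class the median correction is -2.2 kcal/mol, four in five from -2.9 kcal/mol to -1.4 kcal/mol; here it lies under that range. What to try on a further reaction of the class: take off 2.2 kcal/mol, allow a margin of 0.8 kcal/mol; at least four cases in five stayed inside that. For this reaction the median correction gives 36.8 kcal/mol, the computed barrier 35.6 kcal/mol: a gap of 1.2 kcal/mol, outside the margin.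

How often such an estimate holds was counted on some computed cases of the class; for further cases it may hold less often.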